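In `C[C-:9](C)[N+:8]#[C:7]C1CC1` two methyl groups sit on C9, the carbon that carries the formal negative charge, and a cyclopropyl group sits on C7, at the other end of a carbon-nitrogen triple bond whose nitrogen N8 carries the formal positive charge. In `N#CC[N:1]=[CH2:6]` a cyanomethyl group sits on the imine nitrogen N1, and the carbon C6 at the other end of the double bond is a methylene end with two hydrogens and no further group. The reaction as drawn is `C[C-:9](C)[N+:8]#[C:7]C1CC1.N#CC[N:1]=[CH2:6]>>C[C:9]1(C)[N:8]=[C:7](C2CC2)[CH2:6][N:1]1CC#N`. As drawn, from left to right, this step is a 1,3-dipolar cycloaddition of a nitrile ylide to an imine. The two molecules of the left side become one molecule on the right, with a five-membered ring of three carbons and two nitrogens. Two bonds are new on the product side: C7-C6 forms between the cyclopropyl-bearing carbon and the methylene end, and C9-N1 forms between the dimethyl-substituted carbon and the imine nitrogen. As drawn, no bond is lost outright. C6-N1 drops to a single bond, and the triple bond of the ylide stands as a double bond in the product. Both formal charges of the ylide are gone on the product side. N1 has three single bonds in the product, and C9 is a saturated ring carbon. Both reaction energies are taken between the separate, relaxed molecules of the two sides, the reactant side's energy being taken off the product side's; the class is one in which two molecules become one; everything here is at B3LYP-D3(BJ)/def2-SVP in the gas phase, the geometries and harmonic frequencies too; for the free energies every species is an ideal gas at 1 atm and 298.15 K; the entropy term is minus the temperature times the change of entropy, product side less reactant side, a plus sign for entropy lost. A correction of +19.5 kcal/mol leads from this step's reaction energy of -65.8 kcal/mol in electronic energy to -46.3 kcal/mol in free energy. The entropy term, taken alone, is +15.7 kcal/mol: joining two molecules into one turns translation and rotation into vibration; what is left of the correction, +3.8 kcal/mol, is zero-point energy and thermal enthalpy. Over all 30,148 computed steps in which two molecules become one, whatever their class, none larger than 28 non-hydrogen atoms, the corrections have their median at +18.1 kcal/mol; +16.0 kcal/mol to +19.8 kcal/mol holds four in five; a step of an unknown class can go by the rule by the count of molecules: add 18.1 kcal/mol to its electronic reaction energy, with a margin of 2.1 kcal/mol. The margin is too narrow for some kinds of joining, though, whose correction is only about 15 kcal/mol. Narrowed to this class (46 counted steps) the median correction is +19.3 kcal/mol and four in five fall between +18.7 kcal/mol and +20.1 kcal/mol; the step told here stands inside that range. The reaction energy in free energy of a further step of this class is estimated as its electronic reaction energy plus 19.3 kcal/mol, the margin being 0.8 kcal/mol, that range's farthest reach from its median, which covers at least four in five of the counted steps; such a margin covers the correction alone and says nothing of how accurate either reaction energy is. For this step the count of molecules alone leads to -47.7 kcal/mol, the calculation to -46.3 kcal/mol: a gap of 1.4 kcal/mol, inside the count's margin of 2.1 kcal/mol. By the class's median, -65.8 kcal/mol plus 19.3 kcal/mol, the estimate for this step is -46.5 kcal/mol: a gap of 0.2 kcal/mol to the computed -46.3 kcal/mol, inside the class's margin of 0.8 kcal/mol; on this step the class's rule is the closer of the two.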